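Let us put the reactant on the board and read it slowly: `C[Si](C)(C)[C@H:5]([CH:4]=[CH2:9])[O:1][C:3]#[N:7]`. C5 is a stereocentre carrying four different things: a hydrogen, the trimethylsilyl group, the vinyl group that runs from C4 out to the terminal methylene C9, and the oxygen O1. That oxygen is the inner end of a cyanate group, so O1 is joined to C3, and C3 is triply bonded to the terminal nitrogen N7. Now the product beside it: `C[Si](C)(C)/[CH:5]=[CH:4]\[CH2:9][N:7]=[C:3]=[O:1]`. Here the silyl group sits on an alkene carbon, C9 is a saturated methylene, and the nitrogen is attached to it as the inner end of an isocyanate group.

We compare the two drawings bond by bond. N7-C9 forms. O1-C5 breaks. C5-C4 rises to a double bond, while C4-C9 drops to a single bond, so the alkene has moved along the three-carbon chain. Within the cyanate unit, C3-O1 rises to a double bond and N7-C3 drops to a double bond. If we trace the reacting atoms round, from O1 through C3, N7, C9, C4 and C5, we count a ring of six atoms at the transition state.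

That leaves us with things the drawings cannot tell us. Where along the path does the transition state lie? Do the breaking of the bond at oxygen and the making of the bond at nitrogen go in step, or one after the other? And how high is the barrier?

We need conventions in place for what comes next. For the energies, the level is B3LYP-D3(BJ)/def2-SVP in the gas phase and the energies are given in electronic energy, unless something else is named; a barrier is counted from the minimum at the reactant end of the path. For the bonding, by bond order is meant the Wiberg bond order in the IAO basis, by charge the IAO charge.

Now we walk from the reactant end. On the way up, we watch the two ends of the allyl chain, the oxygen at C5 and the nitrogen opposite C9: 26% into the stretch of the path in which the bonds change, the electronic energy at B3LYP-D3(BJ)/def2-SVP in the gas phase stands at 10.8 kcal/mol above the minimum at the reactant end of the path; N7-C9 is 2.68 Å long (bond order 0.07), O1-C5 is 1.84 Å long (0.53).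

Where is the top? In the calculation, the transition state lies at 40% of the stretch of the path in which the bonds change. The height of that top comes out as a 12.2 kcal/mol barrier in electronic energy above the minimum at the reactant end of the path at B3LYP-D3(BJ)/def2-SVP in the gas phase. On the same geometries, the second method gives a 17.0 kcal/mol barrier in electronic energy above the minimum at the reactant end of the path at ωB97M-V/def2-TZVP//B3LYP-D3(BJ)/def2-SVP in the gas phase.

Past the top, we look at the same two contacts again and ask how the nitrogen now stands to C9 and what remains between the oxygen and C5: 51% into the stretch of the path in which the bonds change, the electronic energy at B3LYP-D3(BJ)/def2-SVP in the gas phase stands at 11.2 kcal/mol above the minimum at the reactant end of the path; N7-C9 is 2.32 Å long (bond order 0.27), O1-C5 is 2.21 Å long (0.22).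

That brings us back to our question about the sequence of the two events, and the computed bond orders settle it: along the path N7-C9 lags behind O1-C5.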